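`C=C[C:4](N)([OH:2])[CH:5](C)[C:3](O)=[O:8]`

Two bonds have to break and one has to form. H2-O2 breaks, C5-C4 breaks, and O8-H2 forms. The reactant `C=C[C:4](N)([OH:2])[CH:5](C)[C:3](O)=[O:8]` carries on C4 an amino group, a vinyl group and the hydroxyl group made of O2 and H2. Its neighbour C5 bears a methyl group and the carboxylic acid carbon C3, whose carbonyl oxygen is O8. The whole change is written `C=C[C:4](N)([OH:2])[CH:5](C)[C:3](O)=[O:8]>>C=C[C:4](N)=[O:2].C[CH:5]=[C:3](O)[OH:8]`.

As the hydrogen passes to the carbonyl oxygen and the carbon chain is cut, the remaining bonds adjust. C4-O2 rises to a double bond, C3-C5 rises to a double bond, and C3-O8 drops to a single bond. The fragments are the amide `C=C[C:4](N)=[O:2]` and the ene-diol `C[CH:5]=[C:3](O)[OH:8]`. At the saddle point the reacting atoms form a ring of six atoms: H2, O2, C4, C5, C3 and O8.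

The saddle point and the minima on both sides of it were optimised at B3LYP-D3(BJ)/def2-SVP in the gas phase. The two other levels considered enter as single points on those geometries. For a review of this case the open questions are these. How high is the barrier of this fragmentation? By how much does the number differ when another level is applied to the same structures? What does the reaction energy come to in each case? Only this saddle point and these three levels are examined. As to convention, what follows is electronic energy at B3LYP-D3(BJ)/def2-SVP in the gas phase wherever nothing else is named, with each barrier counted from the minimum at the reactant end of the path.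

The shifts are taken before the absolute values. For the second level, going from B3LYP-D3(BJ)/def2-SVP to M06-2X/def2-TZVP//B3LYP-D3(BJ)/def2-SVP, in electronic energy in the gas phase, raises the barrier, counted from the minimum at the reactant end of the path, by 6.5 kcal/mol. For the third level, going from B3LYP-D3(BJ)/def2-SVP to ωB97M-V/def2-TZVP//B3LYP-D3(BJ)/def2-SVP, in electronic energy in the gas phase, raises the barrier, counted from the minimum at the reactant end of the path, by 9.0 kcal/mol.

The barriers themselves stand in the same sequence of levels: on the geometries optimised at B3LYP-D3(BJ)/def2-SVP, the saddle point's and those of the minima on both sides, the barrier in electronic energy above the minimum at the reactant end of the path in the gas phase comes to 19.4 kcal/mol at B3LYP-D3(BJ)/def2-SVP, 25.9 kcal/mol at M06-2X/def2-TZVP and 28.4 kcal/mol at ωB97M-V/def2-TZVP.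

The reaction energies are a separate matter. At the level of the geometry the calculation finds a 1.8 kcal/mol reaction energy in electronic energy between the minima at the two ends of the path at B3LYP-D3(BJ)/def2-SVP in the gas phase. The second level yields a 6.3 kcal/mol reaction energy in electronic energy between the minima at the two ends of the path at M06-2X/def2-TZVP//B3LYP-D3(BJ)/def2-SVP in the gas phase. The third level returns a 7.5 kcal/mol reaction energy in electronic energy between the minima at the two ends of the path at ωB97M-V/def2-TZVP//B3LYP-D3(BJ)/def2-SVP in the gas phase.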